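How high is the barrier when rhodium takes a furan carbon from its hydrogen, and how far downhill does the reaction run once that carbon sits on the metal? This case turns on a drawing that holds the whole change: `[Rh+2:1]<-1<-2<-3<-4(<-[cH]5[cH]1[cH]4[cH-]2[cH]35)(<-[n:4]1ccc2n(Cc3ccc(cc3)OC)ccc2c1-c1occ[cH:6]1)[O:3]C(=[O:5])C(C)(C)C>>[Rh+2:1]<-1<-2<-3<-45(<-[n:4]6ccc7c(c6-c6[c:6]5cco6)ccn7Cc5ccc(cc5)OC)(<-[O:3]=C([OH:5])C(C)(C)C)<-[cH]5[cH]1[cH-]4[cH]2[cH]35`. What happens here is a metalation of an aromatic carbon by rhodium, with the proton passed to a bound carboxylate. Read atom by atom, the ligands on Rh1 at the start include cyclopentadienyl and pivalate. The neural network potential OrbMol v2 supplied the energies and coordinates. The pivalate is attached through O3, and O5 is its carbonyl oxygen, with a tert-butyl group on the carboxylate carbon. The substrate reaches Rh1 through N4, the nitrogen of a pyridine ring fused to a pyrrole. The pyrrole nitrogen carries a para-methoxybenzyl group, and the pyridine carbon next to N4 carries a furan ring, attached at the carbon beside the furan oxygen. C6 is the neighbouring furan carbon and bears H6. In the end structure, N4 and C6 close a new chelate ring on the metal, and O3 stays on Rh1 as the carbonyl oxygen of pivalic acid. Which bonds change? As drawn, Rh1-C6 and H6-O5 form, and C6-H6 breaks.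

The drawing leaves some matters open. Does C6 touch the metal before the step begins? At the start C6 is within reach of Rh1, a contact that is not drawn. Which form of the carboxylate counts as the origin of the energy scale? The start is the form with one arm of the carboxylate free, and the cost of getting there from the chelate is not counted. What charge does the whole complex carry? The system is a singly charged cation, taken without a counterion. This is one step of the cycle, from a complex taken as already formed.

The bond to the metal comes first along the path. Rh1-C6 runs from 2.46 Å in the first minimum to 2.17 Å at the saddle and to 2.02 Å in the second minimum. The passage of the proton between carbon and oxygen follows. C6-H6 is 1.08 Å in the first minimum and 1.29 Å at the saddle point, and at the saddle point H6-O5 is 1.34 Å, in the second minimum 0.98 Å. At the saddle point the angle C6-H6-O5 comes to 170°. The atoms already on the metal complete the picture. Rh1-O3 is 2.02 Å in the first minimum, 2.06 Å in the transition state and 2.13 Å in the second minimum. The angle O3-Rh1-C6 measures 98° at the saddle, and the angle N4-Rh1-C6 is 79° at the saddle point and 79° in the second minimum.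

The energies remain. OrbMol v2 aims to copy ωB97M-V/def2-TZVPD; a small network trained at that level on like steps corrected its electronic energies. Zero-point energy is not part of the electronic energies, and a hydrogen moves in this step. Numbers mean gas-phase electronic energy, counted from the first minimum. The path from the start requires a climb of 7.9 kcal/mol to the saddle point. The path was traced from one starting conformer. The end lies 10.0 kcal/mol below the start, leaving 17.9 kcal/mol for the reverse step.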